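Four bonds to hydrogen are at stake in `[CH3:5][OH:8].COC[C:9](c1ccccn1)=[O:3]>>[CH2:5]=[O:8].COC[C@H:9](c1ccccn1)[OH:3]`: H5-C9 and H8-O3 form, H5-C5 and O8-H8 break. The left side holds two molecules. One is methanol, whose carbon C5 carries three hydrogens, among them H5, and whose oxygen O8 carries H8. The other is a ketone, with C9 as its carbonyl carbon and O3 as its carbonyl oxygen. The right side also holds two molecules: formaldehyde, made up of C5, O8 and the two hydrogens that stay on C5, and a secondary alcohol in which C9 carries the former H5 and O3 carries the former H8. As drawn, from left to right, this step is an uncatalysed transfer of two hydrogens from an alcohol to a carbonyl group.

Each of the two hydrogens changes partner in the same step. H5 leaves C5 and arrives at C9, and H8 leaves O8 and arrives at O3. Both hydrogens start on neighbouring atoms of methanol and end on neighbouring atoms of the ketone. C5-O8 rises to a double bond, and C9-O3 drops to a single bond. Neither of these two bonds breaks: C5 stays joined to O8, and C9 stays joined to O3.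

The reacting atoms of the two molecules carry different surroundings. On the methanol side, C5 bears only hydrogens besides O8, and O8 bears only H8 besides C5. On the ketone side, C9 bears two carbon groups besides O3. One is a methoxymethyl group, joined to C9 through its methylene carbon, and its ether oxygen stands two bonds from C9. The other is a pyridine ring. That ring has six members, one of them a nitrogen. It is joined to C9 through the ring carbon bonded to that nitrogen, which places the ring nitrogen two bonds from C9 as well. In the ketone, C9 has three neighbours. In the alcohol it has four, with H5 as the fourth, and it is a stereocentre, drawn with one definite configuration.

At B3LYP-D3(BJ)/def2-SVP in the gas phase: electronic energies, counted from the complex of the two partners; a bond's progress is the share made of its change in Wiberg bond order between the path's two ends. 33.0 kcal/mol up to the saddle point, +8.4 kcal/mol from end to end of the path. The saddle point in numbers: H5-C9 1.34 Å (bond order 0.44), H8-O3 1.15 Å (bond order 0.49), H5-C5 1.33 Å (bond order 0.47) and O8-H8 1.24 Å (bond order 0.39). The 93 steps of its class, computed alike, have a median of 51% for how far the four forming and breaking bonds have come at the saddle point, and eight of ten lie between 48% and 53%; here it is 53% on the mean: this step lies at the upper edge of that span, within a point of its end. These steps split at their median reaction energy, +5.8 kcal/mol: the less uphill half has its saddle points at a median of 50%, the other half at 52%: in this class the bonds have come less far at the saddle points of the less uphill steps; this step is of the more uphill half. Its class beside two others computed alike, in the order of their median reaction energies; each gives that median and the median of how far the bonds have come at the saddle points: 342 steps of the kind an intramolecular Diels-Alder reaction: -36.4 kcal/mol, 35%; 131 steps of the kind a transfer of two hydrogens from formic acid to a carbonyl group, drawn as one step: -17.1 kcal/mol, 42%; this step's own class, 93 steps: +5.8 kcal/mol, 51%. A next step of this step's class has 3 points to allow for around the class's median: eight of ten or more of its steps keep within that; less far the less uphill that next step is.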